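In `C[CH:7]=[N+:4]=[N-:5].FC(F)(F)[C:9]#[N:8]>>C[C@H:7]1[N:4]=[N:5][N:8]=[C:9]1C(F)(F)F` the bonds that have to be made are C7-C9 and N5-N8, and no bond breaks outright. As drawn, from left to right, this step is a 1,3-dipolar cycloaddition of a diazo compound to a nitrile. The diazo compound is diazoethane, `C[CH:7]=[N+:4]=[N-:5]`. Its chain runs from C7 through N4 to N5. C7 carries a methyl group and one hydrogen and is joined by a double bond to N4, which bears a formal positive charge. N5, at the end of the chain, bears a formal negative charge and has no substituent. The nitrile is trifluoroacetonitrile, `FC(F)(F)[C:9]#[N:8]`. Its C9 carries the trifluoromethyl group and is joined by a triple bond to N8, which stands at the end of the molecule and has no substituent either. Each reactant is neutral overall. The two ends of the diazo chain pair with the two atoms of the nitrile's triple bond: C7 with C9, and N5 with N8. At the saddle point C7, N4, N5, N8 and C9 form a ring of five atoms. C7-N4 drops to a single bond, and C9-N8 drops to a double bond. The drawn structures give N4 and N5 a double bond on both sides of the arrow. The product, `C[C@H:7]1[N:4]=[N:5][N:8]=[C:9]1C(F)(F)F`, has a new ring of five members, made of three nitrogens in a row and two carbons, and it bears no formal charges. C7 is now a stereocentre as drawn, with its methyl group and hydrogen, and C9 keeps the trifluoromethyl group. On geometries from B3LYP-D3(BJ)/def2-SVP throughout: electronic energies in the gas phase, with barriers from the separated molecules. This step's barrier reads 9.2 kcal/mol at M06-2X/def2-TZVP and 8.2 kcal/mol at ωB97M-V/def2-TZVP, a move by -1.0 kcal/mol. That move has a median of -1.7 kcal/mol in its class (44 steps computed alike) and runs from -2.8 kcal/mol to -1.0 kcal/mol in eight of ten: this step lies at the upper edge of that span. A next step of this class computed alike: its barrier at M06-2X/def2-TZVP plus the class's median, give or take 1.1 kcal/mol, is what to expect at ωB97M-V/def2-TZVP: it held in eight of ten or more of these steps. On this step itself 9.2 kcal/mol with the median added gives 7.5 kcal/mol, 0.7 kcal/mol from the 8.2 kcal/mol at ωB97M-V/def2-TZVP: within that allowance; without the median added the miss is 1.0 kcal/mol; this step is itself among the 44 steps counted.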